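`[H]/N=[CH:7]/[O:4][C:3](=O)[NH2:8]`

Three bonds carry this step: N8-C7 forms, while N8-C3 breaks and O4-C7 breaks. The starting material is `[H]/N=C/OC(N)=O`, drawn with labels as `[H]/N=[CH:7]/[O:4][C:3](=O)[NH2:8]`. In it the carbonyl carbon C3 holds both the amino nitrogen N8 and the oxygen O4, and O4 is the link to the imine carbon C7. N8 and C7 are therefore two atoms apart along the chain, with C3 and O4 between them. For N8 to reach C7, the four atoms N8, C3, O4 and C7 have to close up on one another, and at the saddle point the reacting atoms form a ring of four atoms. What leaves is `O=[C:3]=[O:4]`, built from C3, O4 and the carbonyl oxygen that C3 already had. In that product C3-O4 rises to a double bond. What stays is `[NH-][CH+:7][NH2:8]`, where C7 now sits between two nitrogen atoms and, in this charge-separated drawing, its bond to the imine nitrogen drops to a single bond. Written out whole, the step is `[H]/N=[CH:7]/[O:4][C:3](=O)[NH2:8]>>O=[C:3]=[O:4].[NH-][CH+:7][NH2:8]`.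

As someone who makes molecules and reads calculations second hand, I have two plain questions. How high is the climb to a four-atom ring of this kind? And how far does the answer depend on the level chosen for the energy? The geometries of the saddle point and of the minima on both sides come from B3LYP-D3(BJ)/def2-SVP; the other levels are single points on those structures.

A word on bookkeeping comes before any energy: barriers are counted from the minimum at the reactant end of the path; unless something else is named they are given in electronic energy, in the gas phase, at B3LYP-D3(BJ)/def2-SVP.

For the climb, the calculation finds a 54.0 kcal/mol barrier in electronic energy above the minimum at the reactant end of the path at B3LYP-D3(BJ)/def2-SVP in the gas phase. Across the step it gives a reaction energy of -6.8 kcal/mol in electronic energy between the minima at the two ends of the path at B3LYP-D3(BJ)/def2-SVP in the gas phase.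

What does the dispersion term contribute? Leaving it out yields a 54.0 kcal/mol barrier in electronic energy above the minimum at the reactant end of the path at B3LYP/def2-SVP//B3LYP-D3(BJ)/def2-SVP in the gas phase. As for the shift, at B3LYP-D3(BJ)/def2-SVP, in electronic energy, the D3(BJ) dispersion term moves the barrier, counted from the minimum at the reactant end of the path, by 0.1 kcal/mol, which counts as about the same. The energy balance there is a reaction energy of -7.7 kcal/mol in electronic energy between the minima at the two ends of the path at B3LYP/def2-SVP//B3LYP-D3(BJ)/def2-SVP in the gas phase.

Next comes the remaining level, which differs in both functional and basis set. The computed climb is a 53.9 kcal/mol barrier in electronic energy above the minimum at the reactant end of the path at M06-2X/def2-TZVP//B3LYP-D3(BJ)/def2-SVP in the gas phase. The balance across the step comes out as a reaction energy of -8.2 kcal/mol in electronic energy between the minima at the two ends of the path at M06-2X/def2-TZVP//B3LYP-D3(BJ)/def2-SVP in the gas phase. On the barrier, set against B3LYP-D3(BJ)/def2-SVP, M06-2X/def2-TZVP//B3LYP-D3(BJ)/def2-SVP moves the barrier, counted from the minimum at the reactant end of the path, by 0.1 kcal/mol, which counts as about the same, both in electronic energy in the gas phase.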